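`CCC[n:8]1[n:7][n:5][c:2](C(F)(F)F)[n:9]1`

The bonds that have to be made and broken here are read between the labelled atoms C2, N5, N7, N8 and N9 of this scheme: `CCC[n:8]1[n:7][n:5][c:2](C(F)(F)F)[n:9]1>>CCC[N-:8][N+:9]#[C:2]C(F)(F)F.[N:7]#[N:5]`. As drawn, from left to right, this step is a loss of dinitrogen from a 2,5-disubstituted tetrazole to a nitrile imine.

The reactant, `CCC[n:8]1[n:7][n:5][c:2](C(F)(F)F)[n:9]1`, is a five-membered ring of four nitrogens and one carbon. Going round it, N8 is bonded to N7, N7 to N5, N5 to C2, C2 to N9, and N9 back to N8. Two ring atoms carry substituents: N8 bears a straight propyl chain, attached through its end methylene, and C2 bears a trifluoromethyl group. N5, N7 and N9 carry nothing beyond their ring bonds.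

Two ring bonds break, C2-N5 and N8-N7. Cutting these two splits the ring into two fragments, one holding N7 and N5, the other holding N8, N9 and C2. Nothing is formed between atoms that were not already neighbours in the ring, and neither product contains a ring.

The fragment of N7 and N5 is `[N:7]#[N:5]`, a separate molecule in which the N7-N5 bond is drawn as a triple bond and neither atom bears anything else. The other fragment is the open chain `CCC[N-:8][N+:9]#[C:2]C(F)(F)F`. New in it are the triple bond drawn between C2 and N9 and two formal charges, plus on N9 and minus on N8. The propyl chain on N8 and the trifluoromethyl group on C2 take no part in the bond changes as drawn.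

Both barriers count from the reactant at its lowest located minimum, at B3LYP-D3(BJ)/def2-SVP in the gas phase, with geometries and harmonic frequencies of that level; in this class one molecule passes through the saddle point. Zero-point energy is what a molecule's vibrations keep at absolute zero; a barrier takes in its change from starting point to saddle point. This reaction's barrier: 45.5 kcal/mol in electronic energy, 41.7 kcal/mol with zero-point energy; the correction is -3.8 kcal/mol. 197 reactions counted for the class: a median correction of -3.7 kcal/mol, four in five between -3.9 kcal/mol and -3.6 kcal/mol. A margin of 0.2 kcal/mol around the electronic barrier less 3.7 kcal/mol took in at least four in five of these reactions: keep it for a further reaction. Here: 41.8 kcal/mol with the median correction, 41.7 kcal/mol by the calculation: 0.1 kcal/mol apart, inside the margin.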